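`[N-:2]=[N+:3]=[O:8].COC[CH:4]=[C:9](C)C>>COC[C@@H:4]1[O:8][N:3]=[N:2][C:9]1(C)C`

`[N-:2]=[N+:3]=[O:8].CC[CH:4]=[C:9](C)C>>CC[C@H:4]1[O:8][N:3]=[N:2][C:9]1(C)C`

Each of the two reactions drawn here, read from left to right, is a 1,3-dipolar cycloaddition of nitrous oxide to an alkene.

Same in both the methoxymethyl member and the ethyl member: the nitrous oxide, a chain of three atoms with N2 at one end, N3 in the centre and O8 at the other end, drawn with a formal negative charge on N2 and a formal positive charge on N3. Also the same: the alkene core, a C4-C9 double bond with two methyl groups on C9 and one hydrogen on C4. Two bonds form: O8-C4 and N2-C9. C4-C9 drops to a single bond, and so does O8-N3. N2-N3 is drawn double on both sides, and no atom leaves either molecule.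

The changed group sits directly on C4, an atom that gains a bond. In the methoxymethyl member, C4 carries a methylene bearing a methoxy group; in the ethyl member, it carries a methylene bearing a methyl group. The ether oxygen is no reacting atom. Each product is a neutral five-membered ring running O8, N3, N2, C9, C4, with both methyl groups on C9 and the member's group on C4, drawn as a stereocentre.

The kind of energy and the level stay the same throughout: electronic energy, at B3LYP-D3(BJ)/def2-SVP; either member's barrier starts from the separated molecules; no structure is optimised anew in the solvent model: the geometries are the gas-phase ones; gaps of 1.0 kcal/mol or less are left uncalled.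

The methoxymethyl member's barrier stands at 23.5 kcal/mol and the ethyl member's at 22.5 kcal/mol in the gas phase: the two lie 1.0 kcal/mol apart, too close to call.

In a conductor-like polarizable continuum model of acetonitrile the calculation gives 23.9 kcal/mol for the methoxymethyl member and 22.4 kcal/mol for the ethyl member: the ethyl member has the lower barrier, by 1.5 kcal/mol.

From the gas phase to the conductor-like model of acetonitrile the methoxymethyl member's barrier moves by +0.4 kcal/mol and the ethyl member's by -0.1 kcal/mol; the gap, the ethyl member's barrier less the methoxymethyl member's, goes from -1.0 kcal/mol to -1.5 kcal/mol: a move of 0.5 kcal/mol.

With 214 pairs of 201 reactions of this class counted, a gap moves by 0.5 kcal/mol in the median where a barrier moves by 0.4 kcal/mol (sizes alone), and by 1.0 kcal/mol or less in eight pairs of ten; of the 120 pairs whose gap is called in the gas phase, the order in the conductor-like model of acetonitrile is the same in 108, the reverse in none and too close to call in 12; this pair is one of those counted.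

Should a further pair of this class come up, the estimate of the gap in the conductor-like model of acetonitrile is the gap in the gas phase, to within 1.0 kcal/mol in eight cases of ten; a barrier's own median move, 0.4 kcal/mol, does not exceed a gap's 0.5 kcal/mol; these numbers leave aside how near the continuum model comes to the truth.

Worked on this pair: a move of 0.5 kcal/mol, within the allowance of 1.0 kcal/mol; too close to call in the gas phase, the pair's order is called in the conductor-like model of acetonitrile: the ethyl member has the lower barrier.

How often such an estimate holds was counted on some computed cases of the class; for further cases it may hold less often.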